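How far have the two new bonds of this step come at its transition state, and what does reaching that point cost?

The step as drawn is `CS(=O)(=O)[N:3]=[N+:4]=[N-:9].N#CCOC(=O)[CH:8]=[CH2:6]>>CS(=O)(=O)[N:3]1[N:4]=[N:9][CH2:6][C@@H:8]1C(=O)OCC#N`. The step drawn here, read from left to right, is a 1,3-dipolar cycloaddition of an azide to an alkene. Here partner A is `CS(=O)(=O)[N:3]=[N+:4]=[N-:9]`, which bears N3, N4 and N9, and partner B is `[CH2:6]=[CH:8]C(=O)OCC#N`, which bears C6 and C8.

Reading the structures comes next. In partner A, N3 carries the sulfonyl group and is joined to N4, and N4 is joined to the terminal atom N9. In partner B, C8 carries the ester group, whose alcohol part ends in a cyano group, and C6 is the methylene end of the double bond C8-C6. Two bonds form: N3-C8 and N9-C6. The product holds a five-membered ring of N3, N4, N9, C6 and C8. In that ring, C8-C6 drops to a single bond, and so does N3-N4. Three questions are open. What shape does the saddle point take? Which partner gives electrons? What does it cost to bend each partner into that shape?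

At the transition state the reacting atoms form a ring of five atoms, and the carbonyl group on C8 is s-cis. The optimised structure has N3-C8 at 2.18 Å and N9-C6 at 2.00 Å at the transition state. The finished ring has N3-C8 measuring 1.46 Å at the product end of the path and N9-C6 measuring 1.48 Å. How far has each bond come? The bond orders are of Wiberg's kind, in the IAO basis and the charges are IAO charges. The bond order of N3-C8 at the transition state, 0.31, is smaller than that of N9-C6, 0.45. N3-C8 has made 32% of its change in bond order at the transition state, and N9-C6 has made 45% of its change in bond order. The two forming bonds have made 38% of their change in bond order on average, and the transition state is early. Along the path as a whole, the path runs in one stage.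

The direction of electron flow comes from the charges on the two partners: partner B has given up 0.07 e of charge at the transition state, and partner A has taken up 0.07 e of charge at the transition state.

Now the energies. Energies are given in electronic energy at B3LYP-D3(BJ)/def2-SVP in the gas phase and a barrier is counted from the separated molecules, unless something else is named. Bending each partner into its shape at the saddle point has a price, and the electronic distortion energy of partner A at B3LYP-D3(BJ)/def2-SVP in the gas phase, 28.2 kcal/mol, is larger than that of partner B, 8.6 kcal/mol. Set against that cost is an electronic interaction energy of -28.3 kcal/mol between the two distorted partners at the transition state at B3LYP-D3(BJ)/def2-SVP in the gas phase. The climb from the starting molecules comes out as a barrier of 8.4 kcal/mol at B3LYP-D3(BJ)/def2-SVP in the gas phase, in electronic energy, above the separated molecules. Where does the step end? The ring product lies at a reaction energy of -26.6 kcal/mol at B3LYP-D3(BJ)/def2-SVP in the gas phase, in electronic energy, between the separate, relaxed molecules of the two sides. This step's barrier is better taken from ωB97M-V/def2-TZVP, which on the same geometries gives 17.0 kcal/mol.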